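`C1CC1[S-:4].COc1ccc([S:1][S:9]C)cc1`

The bonds to watch are S4-S9 and S9-S1 in `C1CC1[S-:4].COc1ccc([S:1][S:9]C)cc1>>C[S:9][S:4]C1CC1.COc1ccc([S-:1])cc1`. S4-S9 forms and S9-S1 breaks. On the left, S4 carries the negative charge and sits on a three-membered carbon ring. S9 bears a methyl group, and S1 bears a benzene ring with a methoxy group opposite the sulfur. On the right, S9 is bonded to S4 and the negative charge stands on S1.

As drawn, from left to right, this step is a thiol-disulfide exchange, in which a thiolate attacks one sulfur of a disulfide and the other sulfur leaves as a thiolate. This calculation treats one thiolate anion and one disulfide in a continuum model of the solvent, with no explicit solvent molecule and with no thiol or added base.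

A synthetic chemist reading this result wants one thing: the barrier. How high is the saddle point between these two ends? Which kind of energy is being quoted, and where does the count start? Does one number serve, or do several?

Unless the sentence names something else, read every energy as electronic energy at ωB97M-V/def2-TZVP on geometries from B3LYP-D3(BJ)/ma-def2-SVP (with p functions on hydrogen) in a conductor-like polarizable continuum model of water and every barrier as measured from the separated molecules; the geometries were optimised in that medium too.

The calculation gives the step a barrier of 6.1 kcal/mol above the separated molecules, in electronic energy at ωB97M-V/def2-TZVP//B3LYP-D3(BJ)/ma-def2-SVP (with p functions on hydrogen) in a conductor-like polarizable continuum model of water. That is the bare figure, and the separated molecules remain the zero through the next few entries.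

Zero-point energy is the next term to bring in, and the step then has a barrier of 6.4 kcal/mol above the separated molecules, in electronic energy with zero-point energy at ωB97M-V/def2-TZVP//B3LYP-D3(BJ)/ma-def2-SVP (with p functions on hydrogen) in a conductor-like polarizable continuum model of water. At B3LYP-D3(BJ)/ma-def2-SVP (with p functions on hydrogen) in a conductor-like polarizable continuum model of water, electronic energy with zero-point energy in place of electronic energy moves the barrier, counted from the separated molecules, by 0.3 kcal/mol: the two values count as about the same.

The enthalpy of activation is the heat content of the transition state minus the heat content of whatever the count starts from. For this saddle point the figure is a barrier of 6.7 kcal/mol above the separated molecules, in enthalpy at ωB97M-V/def2-TZVP//B3LYP-D3(BJ)/ma-def2-SVP (with p functions on hydrogen) in a conductor-like polarizable continuum model of water. At B3LYP-D3(BJ)/ma-def2-SVP (with p functions on hydrogen) in a conductor-like polarizable continuum model of water, enthalpy in place of electronic energy moves the barrier, counted from the separated molecules, by 0.6 kcal/mol: the two values count as about the same.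

Free energy is the next kind on the list, and here the step carries a barrier of 17.2 kcal/mol above the separated molecules, in free energy (harmonic, 1 atm) at ωB97M-V/def2-TZVP//B3LYP-D3(BJ)/ma-def2-SVP (with p functions on hydrogen) in a conductor-like polarizable continuum model of water. The treatment of the low modes is a further choice, and the Grimme treatment brings a barrier of 18.9 kcal/mol above the separated molecules, in free energy (low modes after Grimme, 1 atm) at ωB97M-V/def2-TZVP//B3LYP-D3(BJ)/ma-def2-SVP (with p functions on hydrogen) in a conductor-like polarizable continuum model of water.

The standard state is the last choice among the kinds of energy. With the harmonic treatment, the other standard state gives a barrier of 15.3 kcal/mol above the separated molecules, in free energy (harmonic, 1 M) at ωB97M-V/def2-TZVP//B3LYP-D3(BJ)/ma-def2-SVP (with p functions on hydrogen) in a conductor-like polarizable continuum model of water. With the Grimme treatment, it gives a barrier of 17.0 kcal/mol above the separated molecules, in free energy (low modes after Grimme, 1 M) at ωB97M-V/def2-TZVP//B3LYP-D3(BJ)/ma-def2-SVP (with p functions on hydrogen) in a conductor-like polarizable continuum model of water.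

Now the starting point itself can move. The two molecules can also be counted from the complex that they form, and the calculation then has a barrier of 10.7 kcal/mol above the complex of the two partners, in electronic energy at ωB97M-V/def2-TZVP//B3LYP-D3(BJ)/ma-def2-SVP (with p functions on hydrogen) in a conductor-like polarizable continuum model of water. On that same zero, the free-energy count comes to a barrier of 11.5 kcal/mol above the complex of the two partners, in free energy (harmonic, 1 atm) at ωB97M-V/def2-TZVP//B3LYP-D3(BJ)/ma-def2-SVP (with p functions on hydrogen) in a conductor-like polarizable continuum model of water.

How far apart do the two zeros lie? Counted from the complex of the two partners the barrier in electronic energy at B3LYP-D3(BJ)/ma-def2-SVP (with p functions on hydrogen) in a conductor-like polarizable continuum model of water is 4.9 kcal/mol higher than counted from the separated molecules. One caution: in a basis of this size each partner borrows the other's basis functions once the two are close, which lowers the complex and the transition state by a few kcal/mol against the separated molecules (basis-set superposition).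

Where does the step lead? It ends with a -6.4 kcal/mol reaction energy between the minima at the two ends of the path, in electronic energy at ωB97M-V/def2-TZVP//B3LYP-D3(BJ)/ma-def2-SVP (with p functions on hydrogen) in a conductor-like polarizable continuum model of water. The geometry level has a -5.6 kcal/mol reaction energy between the minima at the two ends of the path, in electronic energy at B3LYP-D3(BJ)/ma-def2-SVP (with p functions on hydrogen) in a conductor-like polarizable continuum model of water.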